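Which bonds does the step `C[CH:6]=[N+:2]=[N-:1].c1ccc([C:7](c2ccccc2)=[S:3])cc1>>C[C@H:6]1[N:2]=[N:1][C:7](c2ccccc2)(c2ccccc2)[S:3]1` make and break, what stands at its reacting atoms, and where does the step lie within its class?

Two bonds have to be made, C6-S3 and N1-C7, and none has to be broken outright. S3-C7 drops to a single bond, and C6-N2 drops to a single bond as well.

As drawn, from left to right, this step is a 1,3-dipolar cycloaddition of a diazo compound to a thiocarbonyl group.

The other way round in which these two partners could join is not computed here, so this calculation says nothing on which way round is preferred.

The left side holds two molecules. One is diazoethane, `C[CH:6]=[N+:2]=[N-:1]`, a chain of C6, N2 and N1 in which C6 is doubly bonded to N2 and N2 is doubly bonded to N1. N2 bears a formal positive charge and N1 a formal negative charge. C6 carries a methyl group and one hydrogen. The other molecule is thiobenzophenone, `[S:3]=[C:7](c1ccccc1)c1ccccc1`, in which C7 is doubly bonded to S3 and carries two phenyl groups. The right side holds one molecule, `C[C@H:6]1[N:2]=[N:1][C:7](c2ccccc2)(c2ccccc2)[S:3]1`, with no formal charges. Its five-membered ring runs from S3 to C6, on to N2, across to N1, then to C7 and back to S3. Sulfur thus stands between the two ring carbons, and the two nitrogens form the opposite edge of the ring, with N2-N1 drawn as a double bond. C6 now has four different substituents, namely the methyl group, the hydrogen, S3 and N2, and it is drawn with one defined configuration. C7 has four single bonds, to S3, to N1 and to its two phenyl groups.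

Electronic energies in the gas phase are used throughout; both levels are run on one set of geometries, from B3LYP-D3(BJ)/def2-SVP; each reaction energy is taken between the separate, relaxed molecules of the two sides.

For this step the calculation gives a reaction energy of -16.3 kcal/mol at B3LYP/def2-SVP and of -25.7 kcal/mol at B3LYP-D3(BJ)/def2-SVP; the shift is -9.4 kcal/mol.

In this class, with 71 steps counted, the median shift is -8.1 kcal/mol, with eight of ten between -9.5 kcal/mol and -6.2 kcal/mol; not among those counted, this step lies inside that span.

On a further step of the class, the estimate of the reaction energy at B3LYP-D3(BJ)/def2-SVP is the value at B3LYP/def2-SVP less 8.1 kcal/mol, give or take 1.9 kcal/mol (how far that span reaches from its median); what the margin covers is the shift's spread among the counted steps, not the error of either level.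

Applied to this step, the rule turns -16.3 kcal/mol into -24.4 kcal/mol (less 8.1 kcal/mol); the value computed at B3LYP-D3(BJ)/def2-SVP is -25.7 kcal/mol; the two values lie 1.3 kcal/mol apart, inside the margin. For steps much like this one the more reliable ωB97M-V/def2-TZVP puts the reaction energy about 8 kcal/mol lower than B3LYP-D3(BJ)/def2-SVP does, which would make it about -34 kcal/mol for this step.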